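`Fc1ccc[c:8]([B:5]2OCCO2)c1.C[C:6](=[O:4])[OH:2]`

The question is what exchanging the 3-fluorophenyl group on B5 for a tert-butyl group does to the barrier of the step with acetic acid, and what differs at the transition state.

As drawn, B5 sits in a ring of five atoms, bound to two ring oxygens and to C8. In `Fc1ccc[c:8]([B:5]2OCCO2)c1`, C8 is a carbon of the benzene ring, with the fluorine in the meta position. In `C[C:8](C)(C)[B:5]1OCCO1`, C8 is a saturated carbon bearing three methyl groups. The exchanged group therefore sits on B5, and its carbon C8 is itself a reacting atom. Acetic acid is the same in both members, with O4 in its carbonyl group and H2 on O2. Two bonds form and two break: B5-O4 and C8-H2 form, while B5-C8 and H2-O2 break. The reacting atoms form a ring of six atoms at the transition state.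

The forecaster reasoned that the pi system of the 3-fluorophenyl member would help C8 take up H2. The forecaster thought the fluorine would make C8 somewhat less willing but would leave that help in place. The forecaster reasoned that the tert-butyl member would have no such help, and that its C8 would tolerate carbanion-like character poorly. The forecaster concluded that the 3-fluorophenyl member would have the lower barrier, and that the gap would be clear.

The level is ωB97M-V/def2-TZVP//B3LYP-D3(BJ)/def2-SVP in the gas phase and the energies are given in electronic energy, unless something else is named; a barrier is counted from the complex of the two partners. The blind forecast that the 3-fluorophenyl member would have the lower barrier holds: the barrier in electronic energy above the complex of the two partners at ωB97M-V/def2-TZVP//B3LYP-D3(BJ)/def2-SVP in the gas phase for the 3-fluorophenyl member, 29.3 kcal/mol, is lower than that for the tert-butyl member, 41.2 kcal/mol. As for the size of the gap, the blind forecast of 6.0 kcal/mol for the gap by which the 3-fluorophenyl member would lie below the other, both barriers taken in electronic energy above the complex of the two partners at ωB97M-V/def2-TZVP//B3LYP-D3(BJ)/def2-SVP in the gas phase, came out 5.9 kcal/mol too small. In the calculation, the barrier in electronic energy above the complex of the two partners at ωB97M-V/def2-TZVP//B3LYP-D3(BJ)/def2-SVP in the gas phase of the tert-butyl member lies 11.9 kcal/mol above that of the 3-fluorophenyl member.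

Now to the two transition states. By bond order is meant the Wiberg bond order in the IAO basis, by charge the IAO charge, at B3LYP-D3(BJ)/def2-SVP. The transition state is central in both members.

The exchanged group is bound through C8, and the bond that forms at this atom is C8-H2. For this bond, the share of its change in bond order that C8-H2 has made at the transition state of the tert-butyl member, 32%, is smaller than that at the transition state of the 3-fluorophenyl member, 42%. The hydrogen comes from O2, and the bond to ask about next is H2-O2. Here the share of its change in bond order that H2-O2 has made at the transition state of the tert-butyl member, 45%, is smaller than that at the transition state of the 3-fluorophenyl member, 54%. Two bonds remain, both at boron. The two members are about the same in the share of its change in bond order that B5-O4 has made, the share of its change in bond order that B5-C8 has made, the charge on B5, the charge on H2, the charge on O2 and the charge on O4, all at the transition state.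

Each member can also be read on its own, with B5-O4 as the yardstick. Within the first member, B5-O4 is further along than C8-H2 at the transition state of the 3-fluorophenyl member, and B5-O4 is further along than H2-O2 at the transition state of the 3-fluorophenyl member. At the transition state of the 3-fluorophenyl member, B5-O4 is further along than B5-C8. At the transition state of the tert-butyl member, C8-H2 is less advanced than B5-O4. B5-O4 is further along than B5-C8 at the transition state of the tert-butyl member, and B5-O4 is further along than H2-O2 at the transition state of the tert-butyl member. The two breaking bonds of this member can be set against each other as well: at the transition state of the tert-butyl member, H2-O2 and B5-C8 are about equally far along.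

Now the end of the step. The products are `Fc1ccccc1` or `CC(C)C`, each with `CC(=O)OB1OCCO1`. The calculation finds that the reaction energy in electronic energy between the minima at the two ends of the path at ωB97M-V/def2-TZVP//B3LYP-D3(BJ)/def2-SVP in the gas phase for the 3-fluorophenyl member, -14.1 kcal/mol, and that for the tert-butyl member, -14.2 kcal/mol, are about the same.

One reacting atom remains to be looked at. At C8 itself, the charge on C8 at the transition state of the 3-fluorophenyl member, -0.22 e, is more negative than that at the transition state of the tert-butyl member, -0.12 e. Does this charge go along with the barrier in this pair?

In this pair the lower barrier in electronic energy above the complex of the two partners at ωB97M-V/def2-TZVP//B3LYP-D3(BJ)/def2-SVP in the gas phase goes with the more negative charge on C8 at the transition state.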